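The step reads `Cc1cc(F)c(N(C[CH:2]=[CH2:8])C(=O)N[C@@H](C)c2ccccc2)[c:9]c1>>Cc1cc(F)c2[c:9](c1)[CH2:8][CH:2]CN2C(=O)N[C@@H](C)c1ccccc1`. On the left, C9 is an aryl carbon that bears the unpaired electron. One neighbour of C9 is a ring carbon with a hydrogen, and the methyl group sits on the next ring carbon beyond it. The other neighbour of C9 is the ring carbon that carries the nitrogen, and the fluorine stands on the ring carbon beyond that. The nitrogen bears a urea carbonyl group and an allyl group. In the allyl group, a methylene carbon joins the nitrogen to C2, and C2 is double-bonded to the terminal carbon C8. The urea's second nitrogen carries a chiral carbon that bears a methyl group and a phenyl group.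

The step is an attack of an aryl radical on an allyl group that makes a six-membered ring.

One bond forms, C8-C9, and C8-C2 becomes a single bond. In the product the unpaired electron stands on C2, and the new ring runs through C9, the nitrogen-bearing ring carbon, the nitrogen, the methylene carbon, C2 and C8.

What length does C8-C2 have on the left of the drawing, and how long are C8-C9 and C8-C2 at the saddle point? For the alkene bond the computation gives C8-C2 measuring 1.32 Å at the start of the path. The forming bond appears with C8-C9 at 2.32 Å in the transition structure, beside C8-C2 of length 1.35 Å at the saddle. The ring-closed structure has C8-C9 measuring 1.51 Å at the path's product end, with a C8-C2 separation of 1.49 Å at the product end.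

How high does the barrier lie, and where does the step end in energy? For the energies, the scale is gas-phase free energy (low modes after Grimme, at 298 K and 1 atm), from the minimum on the reactant side. The neural network potential OrbMol v2 provided both energies and geometries. The ring closure has a barrier of 4.8 kcal/mol. For the step as a whole there is a reaction energy that comes to -37.2 kcal/mol from the first minimum to the last. A single starting conformer lies behind the barrier. The potential was fitted to ωB97M-V in def2-TZVPD.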